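`CC[C:2]#[N+:6][CH2-:8].Fc1cc(F)cc([C:9]#[N:3])c1`

The single change between the two reactions is the group on C9 of the cyano partner: `Fc1cc(F)cc([C:9]#[N:3])c1` carries a 3,5-difluorophenyl group on that carbon, and `COC[C:9]#[N:3]` carries a methoxymethyl group. In the first, a ring carbon of the benzene ring is joined directly to C9. In the second, a methylene carbon stands between C9 and the ether oxygen. Everything else is shared. Both nitriles meet the same partner, `CC[C:2]#[N+:6][CH2-:8]`, with its ethyl group on C2 and its methylene end at C8.

The reaction is drawn for the 3,5-difluorophenyl member as `CC[C:2]#[N+:6][CH2-:8].Fc1cc(F)cc([C:9]#[N:3])c1>>CC[C:2]1=[N:6][CH2:8][N:3]=[C:9]1c1cc(F)cc(F)c1`, and for the methoxymethyl member as `CC[C:2]#[N+:6][CH2-:8].COC[C:9]#[N:3]>>CC[C:2]1=[N:6][CH2:8][N:3]=[C:9]1COC`. Two new bonds form, C2-C9 and C8-N3, and the triple bonds C9-N3 and C2-N6 become double bonds. The new ring runs through C2, C9, N3, C8 and N6. The varied group therefore sits directly on an atom that gains a bond, and it stays there as a substituent of the ring.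

What does this exchange at C9 do to the barrier, and what does it do to the transition state? Energies are given in electronic energy at ωB97M-V/def2-TZVP//B3LYP-D3(BJ)/def2-SVP in the gas phase, unless something else is named, and a barrier is counted from the separated molecules. For this pair, from the methoxymethyl member to the 3,5-difluorophenyl member the barrier in electronic energy above the separated molecules at ωB97M-V/def2-TZVP//B3LYP-D3(BJ)/def2-SVP in the gas phase goes up by 1.1 kcal/mol, from 4.8 kcal/mol to 5.9 kcal/mol.

For the transition states, by bond order is meant the Wiberg bond order in the IAO basis, by charge the IAO charge, at B3LYP-D3(BJ)/def2-SVP. The bond that the change touches directly is C2-C9, at the carbon bearing the group. C8-N3 closes the ring at the nitrogen end of the same cyano unit. How far has each of these bonds come in each member, and what charges stand on C2, C8, C9 and N3? The two members are about the same in the share of its change in bond order that C2-C9 has made, the share of its change in bond order that C8-N3 has made, the charge on C2, the charge on C8, the charge on C9 and the charge on N3, all at the transition state. As for the place of the saddle point along the path, the transition state is early in both members.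

The step ends at the ring products `CCC1=NCN=C1c1cc(F)cc(F)c1` and `CCC1=NCN=C1COC`. For these two, the reaction energy in electronic energy between the separate, relaxed molecules of the two sides at ωB97M-V/def2-TZVP//B3LYP-D3(BJ)/def2-SVP in the gas phase for the methoxymethyl member, -67.3 kcal/mol, and that for the 3,5-difluorophenyl member, -67.2 kcal/mol, are about the same.

How far does the effect of the group on the barrier hang on the method? The barrier in electronic energy above the separated molecules at B3LYP-D3(BJ)/def2-SVP in the gas phase for the 3,5-difluorophenyl member, 3.3 kcal/mol, is higher than that for the methoxymethyl member, 1.9 kcal/mol.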